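`COC(OC)[C@H:1]([CH:4]=[CH2:6])[N+:9](C)(C)[O-:5]>>COC(OC)/[CH:1]=[CH:4]\[CH2:6][O:5][N:9](C)C`

`C[N+:9](C)([C@@H:1](c1ccccc1)[CH:4]=[CH2:6])[O-:5]>>C[N:9](C)[O:5][CH2:6]/[CH:4]=[CH:1]\c1ccccc1`

The two reactions shown share their class: either one, taken from left to right as drawn, is a [2,3]-Meisenheimer rearrangement of an allylic amine oxide.

The dimethoxymethyl member and the phenyl member share one reacting framework of five labelled atoms: C1, C4, C6, O5 and N9. On the left-hand side of each stands a molecule with separated formal charges: N9 is positive and carries two methyl groups, O5 and C1; O5 is negative; and C1 carries the vinyl unit made up of C4 and C6. On the right-hand side of each stands an uncharged open chain in which O5 links N9 to C6. The bond C6-O5 forms, and C1-N9 breaks. C4-C1 rises to a double bond, and C6-C4 drops to a single bond. C1 is a stereocentre on the left-hand side and an alkene carbon on the right-hand side. The one group that is changed is the group on C1: a carbon bearing two methoxy groups in the dimethoxymethyl member, a phenyl ring in the phenyl member. On both sides this group stands on C1, an atom whose bonds change. C4 and, on the left-hand side, N9 are next to that atom; C6 and O5 are further off.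

Only the kind of energy changes; level and medium stay B3LYP-D3(BJ)/def2-SVP and the gas phase; lower means more negative or less positive, and a lower member is named only where the two differ by more than 1.0 kcal/mol; a reaction energy is, for both members, the difference between the reactant and the product, each at its lowest located minimum, left-hand side subtracted from right-hand side; structures are not part of the comparison: reactants and products are those of B3LYP-D3(BJ)/def2-SVP, and so are the harmonic frequencies; the conditions behind a free energy are an ideal gas at 1 atm for each molecule, and 298.15 K.

In electronic energy the reaction energy of the dimethoxymethyl member is -16.1 kcal/mol and that of the phenyl member -17.8 kcal/mol; the two differ by 1.7 kcal/mol, with the phenyl member the lower.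

The dimethoxymethyl member's reaction energy in free energy amounts to -16.8 kcal/mol, the phenyl member's to -18.3 kcal/mol; the difference comes to 1.5 kcal/mol, and the lower value belongs to the phenyl member.

The difference, the phenyl member's reaction energy less the dimethoxymethyl member's, is what a formal exchange would cost or give: the phenyl member's reaction forwards together with the dimethoxymethyl member's backwards.

From electronic energy to free energy, -0.7 kcal/mol is the shift of the dimethoxymethyl member's reaction energy and -0.5 kcal/mol that of the phenyl member's; with its sign, the difference is -1.7 kcal/mol before and -1.5 kcal/mol after the change, 0.2 kcal/mol apart.

From 81 reactions of this class 128 pairs were formed and counted: a pair's difference changes by a median of 0.4 kcal/mol, against 1.8 kcal/mol for a reaction energy alone, both as sizes; in eight pairs out of ten the change is 0.8 kcal/mol or less; for the 81 pairs that can be ranked in electronic energy, the ranking in free energy is the same in 70, reversed in none and too close to call in 11; the pairs counted for the class include this pair.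

On a further pair from this class, carry the difference in electronic energy over unchanged; eight times out of ten the difference in free energy lies within 0.8 kcal/mol of that; the ranking is kept in 70 of 81 ranked pairs; for a single reaction energy the median shift is 1.8 kcal/mol: at least twice a difference's 0.4 kcal/mol; the 0.8 kcal/mol reflects how the differences scatter, not how accurate the harmonic treatment is.

For this pair the rule is off by 0.2 kcal/mol, a miss within the 0.8 kcal/mol that covers eight pairs in ten; in electronic energy as in free energy, the lower reaction energy belongs to the phenyl member.

How often such an estimate holds was counted on some computed cases of the class; for further cases it may hold less often.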